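The bonds to be made and broken, named by their atom labels, all stand in this drawing: `CS(=O)(=O)[N:7]=[N+:9]=[N-:8].CC(C)(C)OC[C:1]#[CH:2]>>CC(C)(C)OC[c:1]1[n:8][n:9][n:7](S(C)(=O)=O)[cH:2]1`. The step drawn here, read from left to right, is a 1,3-dipolar cycloaddition of an azide to an alkyne. Two bonds form, N7-C2 and N8-C1, and the drawing shows nothing breaking outright. The azide is methanesulfonyl azide, a chain of three nitrogens. N7 carries the sulfur of the methanesulfonyl group, N9 stands in the middle with the formal plus charge, and N8 is the open end with the formal minus charge. The alkyne is the tert-butyl ether of propargyl alcohol, with its triple bond between C1 and C2. C2 is the terminal carbon and carries one hydrogen. C1 carries a methylene group, which is joined through an oxygen to the tert-butyl group. Three drawn bonds of the starting materials end up inside the new ring: N7-N9 and N9-N8, each a double bond in the azide, and C2-C1, a triple bond in the alkyne. The product is a triazole, a five-membered ring of C1, N8, N9, N7 and C2. In that ring N7 bears the methanesulfonyl group and is bonded to C2, which keeps its hydrogen, and C1 bears the tert-butoxymethyl arm and is bonded to N8. One level throughout, B3LYP-D3(BJ)/def2-SVP, gas phase, geometries and harmonic frequencies included; in this class two molecules meet at the saddle point; each barrier is taken from the separated molecules. Vibrations keep half a quantum each even at absolute zero: the zero-point energy; its change on the way to the saddle point goes into the barrier. The electronic barrier of this step, 12.3 kcal/mol, becomes 13.0 kcal/mol with zero-point energy: the correction amounts to +0.7 kcal/mol. Four in five of 177 counted steps of the class show a correction from +0.5 kcal/mol to +0.9 kcal/mol, median +0.7 kcal/mol; this step's correction lies inside that range. To estimate a further step of this class, add 0.7 kcal/mol to its electronic barrier and expect to be within 0.2 kcal/mol, as for at least four in five counted steps. Applied here the rule yields 13.0 kcal/mol, the calculation 13.0 kcal/mol; that leaves 0.0 kcal/mol, which is inside the margin.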